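`C[C:4]1=[C:6](C(F)(F)F)[C@H:9]2[O:5][C:10](=O)[C@:1]1(F)[CH:2]=[CH:8]2>>O=[C:10]=[O:5].C[c:4]1[c:1](F)[cH:2][cH:8][cH:9][c:6]1C(F)(F)F`

`CO[C:6]1=[C:4](C)[C@@:1]2(F)[C:10](=O)[O:5][C@@H:9]1[CH:8]=[CH:2]2>>O=[C:10]=[O:5].CO[c:6]1[cH:9][cH:8][cH:2][c:1](F)[c:4]1C`

Taken from left to right as drawn, the one reaction is a retro-Diels-Alder loss of carbon dioxide from the bicyclic adduct of a 2-pyrone and an alkyne and so is the other.

Start with what both reactions share: in the trifluoromethyl member and the methoxy member alike, the left-hand side is one bicyclic molecule, a six-carbon ring of C1, C2, C8, C9, C6 and C4, bridged across C1 and C9 by a two-atom link, C10 and O5, with C10 also carrying a carbonyl oxygen. C1 bears fluorine, C4 a methyl group, and double bonds stand at C2-C8 and C4-C6. The right-hand side of each member is two molecules: carbon dioxide, made of C10, O5 and the carbonyl oxygen, and a benzene ring made of the six ring carbons. Two bonds break, the same two in both members: C1-C10 and C9-O5. No new bond appears between atoms that were unbonded on the left. O5-C10 rises to a double bond, and the ring with two separate double bonds becomes a benzene ring.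

The one change from member to member is the group on C6: a trifluoromethyl group, bound through its carbon, in the trifluoromethyl member, and a methoxy group, bound through its oxygen, in the methoxy member. On the left-hand side C6 is a double-bond carbon joined directly to C9, so the group stands next to an atom that has a bond breaking. C1, the other such ring atom, lies two bonds from C6, through C4. On the right-hand side the group is on C6 of the benzene ring, between C4 with its methyl group and C9 with its hydrogen.

The four reaction energies are electronic energies, computed for the gas phase; both reaction energies are defined alike: the difference between the separate, relaxed molecules of the two sides, with the left-hand side subtracted; the same structures, those optimised at B3LYP-D3(BJ)/def2-SVP, are used at both levels; lower means further towards the negative; at 1.0 kcal/mol or less apart, two reaction energies are too close to call.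

The trifluoromethyl member has a reaction energy of -55.2 kcal/mol at B3LYP/def2-SVP, the methoxy member one of -59.4 kcal/mol; the difference comes to 4.2 kcal/mol, and the lower value belongs to the methoxy member.

The reaction energies at B3LYP-D3(BJ)/def2-SVP are -49.7 kcal/mol (the trifluoromethyl member) and -53.8 kcal/mol (the methoxy member): a difference of 4.1 kcal/mol, and the methoxy member lies lower.

The difference, the methoxy member's reaction energy less the trifluoromethyl member's, is what a formal exchange would cost or give: the methoxy member's reaction forwards together with the trifluoromethyl member's backwards.

As the level changes, the trifluoromethyl member's reaction energy shifts by +5.5 kcal/mol, the methoxy member's by +5.6 kcal/mol; that takes the difference from -4.2 kcal/mol to -4.1 kcal/mol: a change of 0.1 kcal/mol.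

From 245 reactions of this class 326 pairs were formed and counted: this change of level shifts a reaction energy by 5.8 kcal/mol and the difference within a pair by 0.2 kcal/mol, median sizes; in eight pairs out of ten the difference changes by at most 0.4 kcal/mol; a lower member can be named at B3LYP/def2-SVP in 248 pairs: at B3LYP-D3(BJ)/def2-SVP the same member is lower in 236, the other in none, and the call is too close in 12; that count includes this pair.

On a further pair from this class, the difference at B3LYP/def2-SVP is kept as the estimate at B3LYP-D3(BJ)/def2-SVP, with 0.4 kcal/mol either way covering eight cases out of ten; the ranking is kept in 236 of 248 ranked pairs; one reaction energy alone shifts by 5.8 kcal/mol in the median, at least double the 0.2 kcal/mol of a difference; what is measured is the change of level, not the error of either level.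

This pair: a change of 0.1 kcal/mol in the difference, within the 0.4 kcal/mol that covers eight pairs in ten; at B3LYP/def2-SVP as at B3LYP-D3(BJ)/def2-SVP, the lower reaction energy belongs to the methoxy member.

How often such an estimate holds was counted on some computed cases of the class; for further cases it may hold less often.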